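A: Start with what is drawn. The reactant `N[C:7]1=[N:3][C:5](=O)[C:4]1(O)O` is a ring of four atoms. C7 carries an amino group and is doubly bonded to N3. N3 is joined to C5, which bears a carbonyl oxygen. C4 carries two hydroxyl groups and is linked to both ring carbons.

B: And the product?

A: `N[C:7]([N+:3]#[C:5][O-])=[C:4](O)O` is an open chain. C4-C5 breaks, and no bond forms. C4-C7 rises to a double bond and N3-C5 to a triple bond as drawn, and C7-N3 drops to a single bond, as does the bond from C5 to its oxygen. C4 keeps its two hydroxyl groups and C7 its amino group.

B: What would one expect from the structures alone?

A: The forecaster reasoned that opening the small ring should release a good deal of energy. It reasoned that the hydroxyl groups on C4 and the amino group on C7 would support the developing open chain. From that release the forecaster concluded that the transition state should be central, at a moderately stretched breaking bond.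

B: And the course of the path?

A: The forecaster argued that a lone bond cleavage accompanied by the reshuffling of the other bonds would run in one continuous stage. It thought the barrier should be real but somewhat reduced by the substituents.

B: Then walk the path. I want conventions fixed beforehand.

A: On energies, what follows is electronic energy at B3LYP-D3(BJ)/def2-SVP in the gas phase wherever nothing else is named, with each barrier counted from the minimum at the reactant end of the path. On bonding, the charges are IAO charges and the bond orders are of Wiberg's kind, in the IAO basis.

B: Where does the breaking bond stand at the start of the stretch?

A: Looking at the two ring carbons there, at 2% of the stretch of the path in which the bonds change the electronic energy at B3LYP-D3(BJ)/def2-SVP in the gas phase is 4.7 kcal/mol above the minimum at the reactant end of the path, with C4-C5 at 1.64 Å (bond order 0.81).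

B: Next I would look at the same bond around the middle of the stretch.

A: The calculation finds that at 51% of that stretch the energy is 18.7 kcal/mol, with C4-C5 at 1.88 Å (bond order 0.63).

B: Where does that bond pass the midpoint of its own change?

A: By the bond orders, C4-C5 reaches half of its change at 71% of the stretch of the path in which the bonds change.

B: And the saddle point itself?

A: On the same scale, the transition state comes at 78% of that stretch. As to its character, the blind forecast that the transition state would be central does not hold: judged by how far the bond changes have come, the transition state is late.

B: Does the path show any second phase?

A: The forecast that the path would run in one stage holds: the path has a single stage.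

B: How high is the top?

A: The top of the path corresponds to a 25.3 kcal/mol barrier in electronic energy above the minimum at the reactant end of the path at B3LYP-D3(BJ)/def2-SVP in the gas phase. Single points on the same geometries yield a 31.0 kcal/mol barrier in electronic energy above the minimum at the reactant end of the path at ωB97M-V/def2-TZVP//B3LYP-D3(BJ)/def2-SVP in the gas phase.

B: That leaves the height against what was said blind.

A: On the number, the blind forecast of 24.0 kcal/mol for the barrier in electronic energy above the minimum at the reactant end of the path at B3LYP-D3(BJ)/def2-SVP in the gas phase came out 1.3 kcal/mol too low, which counts as a hit.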